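Which bonds have to be made and broken in `CC(C)(C)[C:8]#[N+:3][CH-:7]/[C:9](C(F)(F)F)=[N:5]/C>>CC(C)(C)[c:8]1[n:5](C)[c:9](C(F)(F)F)[cH:7][n:3]1`?

C8-N5 is the one bond to be made, and every pair of atoms bonded on the left stays bonded on the right, so the list of bonds to break is empty. As drawn, from left to right, this step is a ring closure of a C-imidoyl nitrile ylide to an imidazole.

On the left stands an open chain that carries two opposite formal charges. A tert-butyl group sits on C8, and C8 is triply bonded to N3, which bears the formal positive charge. N3 is joined to C7, which bears one hydrogen and the formal negative charge. C7 is joined to C9, which carries a trifluoromethyl group and is double-bonded to N5, the imine nitrogen with its methyl group. On the right stands a neutral imidazole, a five-membered ring with two nitrogens. The new bond ties the two ends of the chain to each other, and the ring runs from C8 through N5, C9, C7 and N3 back to C8. N5 is then bonded to C8, C9 and its methyl carbon. With localised double bonds drawn in the ring, C8-N3 is a double bond, C7-C9 rises to a double bond, and C9-N5 drops to a single bond.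

Each reaction energy is taken between the reactant and the product, each at its lowest located minimum; electronic energies in the gas phase are used throughout; both levels are run on one set of geometries, from B3LYP-D3(BJ)/def2-SVP. At B3LYP/def2-SVP this step's reaction energy is -57.1 kcal/mol; at B3LYP-D3(BJ)/def2-SVP it is -59.8 kcal/mol, a shift of -2.7 kcal/mol. Over 77 counted steps of this class, the median shift is -2.1 kcal/mol and eight of ten fall between -3.1 kcal/mol and -0.8 kcal/mol; this step is among those counted and lies inside that span. With a further step of this class in hand, the estimate of the reaction energy at B3LYP-D3(BJ)/def2-SVP is the value at B3LYP/def2-SVP less 2.1 kcal/mol, usually to within 1.3 kcal/mol, that span's farthest reach from its median; the margin is on the shift between the two levels alone, not on how accurate either level is; the margin, 1.3 kcal/mol, is more than half of the median's 2.1 kcal/mol: the rule tells which way the reaction energy shifts rather than by how much. On this step: -57.1 kcal/mol less 2.1 kcal/mol gives -59.2 kcal/mol, against -59.8 kcal/mol at B3LYP-D3(BJ)/def2-SVP, 0.6 kcal/mol away, inside the margin; without the median shift the two values lie 2.7 kcal/mol apart.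

How often such an estimate holds was counted on some computed cases of the class; for further cases it may hold less often.

This step's reaction energy is better taken from ωB97M-V/def2-TZVP, which on the same geometries gives -67.1 kcal/mol.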